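Take nothing on trust; begin with what the drawing itself can prove. Trust it for the atoms and nothing else: it gives no energy and no distance. At the reactant end of the path stands the open chain, and the reaction as drawn is `C[C:7](/[CH:8]=[C:6](/c1cccc(Cl)c1)[CH:3]=[CH2:4])=[C:2]=O>>C[C:7]1=[CH:8][C:6](c2cccc(Cl)c2)=[CH:3][CH2:4][C:2]1=O`. C2 carries the oxygen atom by a double bond and is joined to C7 by a second double bond. C7 carries a methyl group and a single bond to C8. C8 is doubly bonded to C6, C6 bears the chlorophenyl group and a single bond to C3, and C3 is doubly bonded to C4, a methylene end. C2 and C4 are unbonded here.

As drawn, from left to right, this step is a six-electron ring closure of a dienylketene to a cyclohexa-2,4-dienone.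

The molecule on the right of the arrow holds a six-membered ring. C2-C4 forms, and it is the one new bond in the drawing. No bond breaks in the drawing. C7-C8 rises to a double bond, and C6-C3 rises to a double bond. C2-C7 drops to a single bond, C8-C6 drops to a single bond, and C3-C4 drops to a single bond. No hydrogen moves: C8 and C3 carry one on each side of the arrow, and C4 carries two on each side. The methyl group stays on C7, the chlorophenyl group stays on C6, and the oxygen atom stays on C2.

Here are the terms for every number below: energies are given in electronic energy at B3LYP-D3(BJ)/def2-SVP in the gas phase, unless something else is named, and a barrier is counted from the minimum at the reactant end of the path. Further, the bond orders are of Wiberg's kind, in the IAO basis and the charges are IAO charges.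

Where does the transition state lie? The transition state lies at 38% of the stretch of the path in which the bonds change. Is this transition state early or late? Judged by how far the bond changes have come, the transition state is early. What do C2 and C4 show there? At 38% of the stretch of the path in which the bonds change the electronic energy at B3LYP-D3(BJ)/def2-SVP in the gas phase is 6.3 kcal/mol above the minimum at the reactant end of the path, with C2-C4 at 2.23 Å (bond order 0.26).

How high is that barrier? The calculation gives a barrier in electronic energy above the minimum at the reactant end of the path at B3LYP-D3(BJ)/def2-SVP in the gas phase that comes to 6.3 kcal/mol. Beside it stands a barrier in electronic energy above the minimum at the reactant end of the path at ωB97M-V/def2-TZVP//B3LYP-D3(BJ)/def2-SVP in the gas phase that comes to 10.0 kcal/mol.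

Along the path the bonds change in one stage. And what of C2-C4 itself? C2-C4 is half changed at 55% of the stretch of the path in which the bonds change. What does C2-C4 look like further along? At 94% of the stretch of the path in which the bonds change the electronic energy at B3LYP-D3(BJ)/def2-SVP in the gas phase is 21.4 kcal/mol below the minimum at the reactant end of the path, with C2-C4 at 1.66 Å (bond order 0.90).

The point at 94% of that stretch is not the path's end: its energy stands 11.7 kcal/mol above the minimum at the product end of the path. The step has a -33.1 kcal/mol reaction energy in electronic energy between the minima at the two ends of the path at B3LYP-D3(BJ)/def2-SVP in the gas phase.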